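The diene `F/[CH:5]=[CH:3]/[CH:7]=[CH2:8]` carries a fluorine on its end carbon C5, and its other end, C8, is an unsubstituted methylene. The dienophile `CC(=O)[C:1](C)=[CH2:6]` carries an acetyl group and a methyl group on C1, and its other end, C6, is an unsubstituted methylene.

Which atoms can join? Two bonds form on every path, and there are two ways to pair the ends. In the meta paths C8 joins C1 and C5 joins C6, as in `F/[CH:5]=[CH:3]/[CH:7]=[CH2:8].CC(=O)[C:1](C)=[CH2:6]>>CC(=O)[C@@:1]1(C)[CH2:8][CH:7]=[CH:3][C@H:5](F)[CH2:6]1`. In the ortho paths C8 joins C6 and C5 joins C1, as in `F/[CH:5]=[CH:3]/[CH:7]=[CH2:8].CC(=O)[C:1](C)=[CH2:6]>>CC(=O)[C@@:1]1(C)[C@H:5](F)[CH:3]=[CH:7][CH2:8][CH2:6]1`. In both pairings C7-C3 rises to a double bond, while C8-C7, C3-C5 and the bond between C1 and C6 drop to single bonds. Each pairing comes as an exo and an endo path, and the four products are exo meta `CC(=O)[C@@]1(C)CC=C[C@H](F)C1`, exo ortho `CC(=O)[C@]1(C)CCC=C[C@H]1F`, endo meta `CC(=O)[C@]1(C)CC=C[C@H](F)C1` and endo ortho `CC(=O)[C@]1(C)CCC=C[C@@H]1F`. On all four paths the transition state has a ring of six reacting atoms and an s-cis diene.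

What would one foresee from the structures alone? The forecaster reasoned that the acetyl group would make C6 the most electrophilic carbon. It reasoned that donation from the fluorine would push the largest filled-orbital coefficient to C8. The forecaster expected that the best orbital match would pair C8 with C6 and C5 with C1, and that the ortho paths would have lower barriers than the meta paths. Within each pairing the endo path should lie below the exo path, with carbonyl overlap at C3 and C7 expected to help. The forecaster judged that exo meta would have the highest barrier and that endo ortho would have the lowest.

Energies are given in electronic energy at ωB97M-V/def2-TZVP//B3LYP-D3(BJ)/def2-SVP in the gas phase, unless something else is named, and a barrier is counted from the separated molecules. As for the four barriers, the blind forecast that the barriers would rise in the order the endo ortho path, the exo ortho path, the endo meta path and the exo meta path holds as far as the calculation tells them apart: in rising order of the barrier in electronic energy above the separated molecules at ωB97M-V/def2-TZVP//B3LYP-D3(BJ)/def2-SVP in the gas phase: the exo ortho path, 17.4 kcal/mol, and the endo ortho path, 17.6 kcal/mol, about the same; the endo meta path, 19.2 kcal/mol, and the exo meta path, 19.2 kcal/mol, about the same.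

What do the forming bonds look like at the saddle points? By bond order is meant the Wiberg bond order in the IAO basis, by charge the IAO charge, at B3LYP-D3(BJ)/def2-SVP. The transition state is early in all four paths. Take the meta pairing to begin with. C8-C1 at the transition state of the exo meta path, 2.51 Å, is longer than C5-C6, 2.06 Å, and C5-C6 at the transition state of the endo meta path, 2.07 Å, is shorter than C8-C1, 2.50 Å. Now the ortho pairing, where C8 joins C6. C8-C6 at the transition state of the endo ortho path, 2.06 Å, is shorter than C5-C1, 2.57 Å, and C5-C1 at the transition state of the exo ortho path, 2.54 Å, is longer than C8-C6, 2.07 Å. C6 is the dienophile end of C5-C6 and of C8-C6 alike, and C1 is the dienophile end of C8-C1 and of C5-C1.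

How wide is the spread of barriers? The series shows a range of 1.8 kcal/mol between the lowest and the highest value of the barrier in electronic energy above the separated molecules at ωB97M-V/def2-TZVP//B3LYP-D3(BJ)/def2-SVP in the gas phase in the series. Across the pairings, the barrier in electronic energy above the separated molecules at ωB97M-V/def2-TZVP//B3LYP-D3(BJ)/def2-SVP in the gas phase of the exo ortho path lies 1.8 kcal/mol below that of the endo meta path. For the exo pair, the barrier in electronic energy above the separated molecules at ωB97M-V/def2-TZVP//B3LYP-D3(BJ)/def2-SVP in the gas phase of the exo ortho path lies 1.8 kcal/mol below that of the exo meta path. Within the ortho pairing, the barrier in electronic energy above the separated molecules at ωB97M-V/def2-TZVP//B3LYP-D3(BJ)/def2-SVP in the gas phase of the exo ortho path and that of the endo ortho path lie 0.2 kcal/mol apart, which counts as about the same. The exo ortho path and the endo ortho path lie too close to name a winner.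

Now a single atom. C5 carries the fluorine on all four paths. In rising order of the charge on C5 at the transition state: the endo ortho path, 0.16 e, and the exo ortho path, 0.16 e, about the same; the endo meta path, 0.19 e, and the exo meta path, 0.19 e, about the same. Does the charge on C5 at the transition state go along with the barrier? Among the four paths, in every pair that differs in both, the lower barrier in electronic energy above the separated molecules at ωB97M-V/def2-TZVP//B3LYP-D3(BJ)/def2-SVP in the gas phase goes with the less positive charge on C5 at the transition state.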